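The groups at the reacting atoms can be read straight off the drawing: `CCC(=O)[N-:2][N+:5](C)=[CH2:7].C[C:8]#[C:6]CO>>CCC(=O)[N:2]1[N:5](C)[CH2:7][C:6](CO)=[C:8]1C`. The step drawn here, read from left to right, is a 1,3-dipolar cycloaddition of an azomethine imine to an alkyne.

The azomethine imine `[CH2:7]=[N+:5](C)[N-:2]C(=O)CC` is a neutral molecule with two formal charges on neighbouring nitrogens: minus on N2, which bears the propanoyl group, and plus on N5, which bears a methyl group. N5 is joined to C7 by a double bond, and C7 is a bare methylene end with two hydrogens and no further group. The alkyne `C[C:8]#[C:6]CO` has its triple bond between C6 and C8. C8 bears a methyl group and C6 a hydroxymethyl group, and neither end of the triple bond carries a hydrogen.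

Those two molecules stand on the left, and one molecule stands on the right: `CCC(=O)[N:2]1[C:8](C)=[C:6](CO)[CH2:7][N:5]1C`, a neutral compound with a five-membered ring made up of N2, N5, C7, C6 and C8. C7-C6 forms between the methylene end and the alkyne carbon with the hydroxymethyl group. N2-C8 forms between the nitrogen with the propanoyl group and the alkyne carbon with the methyl group. C7-N5 drops to a single bond, and C6-C8 drops to a double bond inside the new ring. Both formal charges are gone on the product side.

A single level serves throughout, B3LYP-D3(BJ)/def2-SVP in the gas phase, for geometries and harmonic frequencies too; each reaction energy is the difference between the separate, relaxed molecules of the two sides: what the product side has, less what the reactant side has; throughout this class two molecules become one; each species counts as an ideal gas at 1 atm, 298.15 K. The electronic reaction energy of this step, -65.2 kcal/mol, becomes -45.7 kcal/mol in free energy: the correction amounts to +19.5 kcal/mol. The entropy term alone comes to +16.5 kcal/mol: the product is one molecule where two moved and turned freely, and that motion is now vibration; the remaining +3.0 kcal/mol of the correction comes from zero-point energy and thermal enthalpy. For the 22,021 computed steps of whatever class in which two molecules become one, the largest with 28 non-hydrogen atoms, the correction has a median of +18.1 kcal/mol, and four in five lie between +16.1 kcal/mol and +19.7 kcal/mol; where no class is known, add 18.1 kcal/mol to the electronic reaction energy and keep a margin of 2.0 kcal/mol. The margin is too narrow for some kinds of joining, though, whose correction is only about 15 kcal/mol. Counting this class alone, 137 steps give a median correction of +18.1 kcal/mol, four in five between +16.6 kcal/mol and +19.4 kcal/mol; the step told here stands over that range. The finer rule puts the reaction energy in free energy of a further step of the class at its electronic reaction energy plus 18.1 kcal/mol, margin 1.5 kcal/mol, that range's farthest reach from its median; it is the correction's spread that the margin measures: how accurate the reaction energy is at this level is another matter. This step by the coarser rule: -47.1 kcal/mol, against -45.7 kcal/mol from the calculation, a gap of 1.4 kcal/mol, inside that rule's margin of 2.0 kcal/mol. Worked with the class's median, -65.2 kcal/mol plus 18.1 kcal/mol comes to -47.1 kcal/mol, 1.4 kcal/mol from the computed -45.7 kcal/mol, inside the class's margin of 1.5 kcal/mol; on this step neither rule is the closer; a step beyond the end of the class's range that lies nearer the median can still lie inside the class's margin, which is that range's longer side.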